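Question: for the addition of the azide `N#CC[N:4]=[N+:8]=[N-:9]` to the alkyne `C[C:2]#[C:6]C=O`, how high is the barrier, and which of its several values is meant?

Start from the drawn structures. In the azide, N4 carries a cyanomethyl group and N9 is the free end of the chain of three nitrogen atoms. In the alkyne, C2 carries a methyl group and C6 a formyl group. The labelled reaction is `N#CC[N:4]=[N+:8]=[N-:9].C[C:2]#[C:6]C=O>>C[c:2]1[n:4](CC#N)[n:8][n:9][c:6]1C=O`. Two bonds form, N4-C2 and N9-C6, and the product `Cc1c(C=O)nnn1CC#N` holds a ring of five atoms with the methyl group next to the substituted nitrogen.

The forecaster reasoned that the formyl group should make the alkyne a better partner for the azide and so bring the barrier below that of a plain internal alkyne. It thought that the methyl group would add a little back. The cyanomethyl group was expected to make the azide a poorer nucleophile and to offset part of the gain. For the reaction energy the forecaster argued that turning two pi bonds into two sigma bonds should release a great deal of energy, and that the stabilised new ring should add to this.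

A convention comes before any energy: what follows is electronic energy at ωB97M-V/def2-TZVP on geometries from B3LYP-D3(BJ)/def2-SVP in the gas phase wherever nothing else is named, with each barrier counted from the separated molecules. For the saddle point the calculation finds a barrier in electronic energy above the separated molecules at ωB97M-V/def2-TZVP//B3LYP-D3(BJ)/def2-SVP in the gas phase that comes to 18.0 kcal/mol. On this height, the blind forecast of 22.0 kcal/mol for the barrier in electronic energy above the separated molecules at ωB97M-V/def2-TZVP//B3LYP-D3(BJ)/def2-SVP in the gas phase lies 4.0 kcal/mol over the calculated value. The overall step has a reaction energy in electronic energy between the separate, relaxed molecules of the two sides at ωB97M-V/def2-TZVP//B3LYP-D3(BJ)/def2-SVP in the gas phase that comes to -78.6 kcal/mol. The blind forecast of -65.0 kcal/mol for the reaction energy in electronic energy between the separate, relaxed molecules of the two sides at ωB97M-V/def2-TZVP//B3LYP-D3(BJ)/def2-SVP in the gas phase lies 13.6 kcal/mol over the calculated value.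

Now the same saddle point in the other kinds of energy. With the vibrations of the ground level included, going from electronic energy to electronic energy with zero-point energy at B3LYP-D3(BJ)/def2-SVP in the gas phase moves the barrier, counted from the separated molecules, by 0.9 kcal/mol, which counts as about the same. One kind further on, going from electronic energy to enthalpy at B3LYP-D3(BJ)/def2-SVP in the gas phase moves the barrier, counted from the separated molecules, by 0.4 kcal/mol, which counts as about the same. The free energy is next: going from electronic energy to free energy (harmonic, 1 atm) at B3LYP-D3(BJ)/def2-SVP in the gas phase raises the barrier, counted from the separated molecules, by 13.6 kcal/mol. Quoted this way, the answer is a barrier in free energy (harmonic, 1 atm) above the separated molecules at ωB97M-V/def2-TZVP//B3LYP-D3(BJ)/def2-SVP in the gas phase that comes to 31.7 kcal/mol. Treating the low modes differently gives a barrier in free energy (low modes after Grimme, 1 atm) above the separated molecules at ωB97M-V/def2-TZVP//B3LYP-D3(BJ)/def2-SVP in the gas phase that comes to 32.1 kcal/mol.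

There remains the standard state. The standard state of a free energy for dissolved species fixes every species at unit molar concentration in place of the pressure of an ideal gas at one atmosphere. With harmonic modes the computed value is a barrier in free energy (harmonic, 1 M) above the separated molecules at ωB97M-V/def2-TZVP//B3LYP-D3(BJ)/def2-SVP in the gas phase that comes to 29.8 kcal/mol. Both changes applied to the same saddle point give a barrier in free energy (low modes after Grimme, 1 M) above the separated molecules at ωB97M-V/def2-TZVP//B3LYP-D3(BJ)/def2-SVP in the gas phase that comes to 30.2 kcal/mol.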